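In `O=[N+]([O-])c1cccc([C:1](=[O:9])[CH2:6][SiH3:5])c1>>O=[N+]([O-])c1cccc([C:1]([O:9][SiH3:5])=[CH2:6])c1` the bond to make is Si5-O9 and the bond to break is Si5-C6. Where does the silyl group stand at the start? On C6, the methylene carbon bonded to the carbonyl carbon C1. Where does it end? On O9, the oxygen that C1 carries. C1 is bonded to both C6 and O9, so the silyl group passes between two neighbours of one carbon. The drawing asks for more: C1-O9 drops to a single bond and C6-C1 rises to a double bond. The benzene ring and its nitro group are drawn alike on both sides, with one ring carbon between the carbon that bears the nitro group and the carbon that bears C1.

The step drawn here, read from left to right, is a 1,3-shift of a silyl group from carbon to oxygen.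

You now need the saddle point between these two structures. It and the minima on both sides were optimised at B3LYP-D3(BJ)/def2-SVP, and every other level you meet here is a single point on those structures. How high is the barrier at the level of the geometry? How far does the number differ at each of the other levels? And what reaction energy goes with each?

The setting, unless another is named: electronic energy, B3LYP-D3(BJ)/def2-SVP, the gas phase, with a barrier measured from the reactant at its lowest located minimum.

Take the shifts ahead of the barriers themselves, and you have three of them to look at. For the opening case, with B3LYP-D3(BJ)/def2-SVP as the reference, ωB97X-D/6-311+G(d,p)//B3LYP-D3(BJ)/def2-SVP gives a barrier, counted from the reactant at its lowest located minimum, that is 2.5 kcal/mol higher, in electronic energy in the gas phase. Now hold the density functional and change the basis set: with B3LYP-D3(BJ)/def2-SVP as the reference, ωB97X-D/def2-TZVP//B3LYP-D3(BJ)/def2-SVP moves the barrier, counted from the reactant at its lowest located minimum, by no more than 0.8 kcal/mol, in electronic energy in the gas phase: the two values count as about the same. Now hold the basis set and change the density functional: with B3LYP-D3(BJ)/def2-SVP as the reference, ωB97M-V/def2-TZVP//B3LYP-D3(BJ)/def2-SVP gives a barrier, counted from the reactant at its lowest located minimum, that is 3.7 kcal/mol lower, in electronic energy in the gas phase.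

So what are the barriers themselves? The reference value is a barrier of 31.5 kcal/mol at B3LYP-D3(BJ)/def2-SVP in the gas phase, in electronic energy, above the reactant at its lowest located minimum. In the same order of levels, the next entry is a barrier of 34.0 kcal/mol at ωB97X-D/6-311+G(d,p)//B3LYP-D3(BJ)/def2-SVP in the gas phase, in electronic energy, above the reactant at its lowest located minimum. Then comes a barrier of 30.7 kcal/mol at ωB97X-D/def2-TZVP//B3LYP-D3(BJ)/def2-SVP in the gas phase, in electronic energy, above the reactant at its lowest located minimum. The last entry is a barrier of 27.8 kcal/mol at ωB97M-V/def2-TZVP//B3LYP-D3(BJ)/def2-SVP in the gas phase, in electronic energy, above the reactant at its lowest located minimum.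

What about the two ends of the step, the ketone and its product? The calculation assigns the step a reaction energy of -5.1 kcal/mol at B3LYP-D3(BJ)/def2-SVP in the gas phase, in electronic energy, between the reactant and the product, each at its lowest located minimum. Keep the same order of levels, and next stands a reaction energy of -1.4 kcal/mol at ωB97X-D/6-311+G(d,p)//B3LYP-D3(BJ)/def2-SVP in the gas phase, in electronic energy, between the reactant and the product, each at its lowest located minimum. Then comes a reaction energy of -5.1 kcal/mol at ωB97X-D/def2-TZVP//B3LYP-D3(BJ)/def2-SVP in the gas phase, in electronic energy, between the reactant and the product, each at its lowest located minimum. The last entry is a reaction energy of -7.1 kcal/mol at ωB97M-V/def2-TZVP//B3LYP-D3(BJ)/def2-SVP in the gas phase, in electronic energy, between the reactant and the product, each at its lowest located minimum.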